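`C[N:6](C)[CH3:9].N/[CH:8]=[CH:7]\O`

Start with what sits on the reacting atoms. C8 bears an amino group, C7 bears a hydroxyl group, and a double bond joins the two carbons. In the other molecule N6 bears three methyl groups, and C9 is one of them.

The step as drawn is `C[N:6](C)[CH3:9].N/[CH:8]=[CH:7]\O>>C[N:6](C)[CH:7](O)[CH:8](N)[CH3:9]`. Reading the two sides, C9 moves off N6 and onto C8, and N6 bonds to C7. So C9-N6 breaks, C9-C8 forms, N6-C7 forms, and C7-C8 drops to a single bond. The reacting atoms N6, C9, C8 and C7 make a ring of four atoms at the transition state.

The forecaster reasoned that the alkene would push through C8 into C9 as N6 left. The hydroxyl oxygen on C7 should then steady the positive charge left on that carbon. N6 was thought to swing onto C7 only once the methyl had largely moved. The forecaster concluded that C9-C8 would change first and that N6-C7 would close in a second stage behind the saddle. The forecaster expected a late transition state since the methyl transfer would have to be nearly complete before the second bond could start. The forecaster judged a neutral amine a poor leaving group; it expected strong distortion of the methyl group and the alkene to weigh on the barrier.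

For the numbers along the path, unless something else is named, an energy here is an electronic energy at B3LYP-D3(BJ)/def2-SVP in the gas phase, and a barrier is counted from the complex of the two partners. Likewise, by bond order is meant the Wiberg bond order in the IAO basis, by charge the IAO charge.

Start with N6-C7 and its neighbours: at 24% of the stretch of the path in which the bonds change the electronic energy at B3LYP-D3(BJ)/def2-SVP in the gas phase is 43.8 kcal/mol above the complex of the two partners, with C9-C8 at 2.62 Å (bond order 0.02), N6-C7 at 1.81 Å (0.42), C9-N6 at 1.52 Å (0.97).

Where does the transition state lie? The transition state comes at 58% of the stretch of the path in which the bonds change. The blind forecast that the transition state would be late holds: judged by how far the bond changes have come at the transition state, 61% on average (under 40% early, over 60% late), the transition state is late; the per cent of the stretch says where it lies on the way, which is another measure.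

How high is the saddle? The calculation finds an 82.7 kcal/mol barrier in electronic energy above the complex of the two partners at ωB97M-V/def2-TZVP//B3LYP-D3(BJ)/def2-SVP in the gas phase. Beside it stands a 79.2 kcal/mol barrier in electronic energy above the complex of the two partners at B3LYP-D3(BJ)/def2-SVP in the gas phase. The blind forecast of 58.0 kcal/mol for the barrier in electronic energy above the complex of the two partners at B3LYP-D3(BJ)/def2-SVP in the gas phase was 21.2 kcal/mol too low.

Do the bonds change together or one after the other? The blind forecast that C9-C8 would change before N6-C7 along the path does not hold: along the path N6-C7 changes before C9-C8. N6-C7 reaches half of its change at 28% of the stretch of the path in which the bonds change, while C9-C8 reaches half of its change at 62% of that stretch. C9-N6 reaches half of its change at 57% of that stretch. Along the path C9-N6 lags behind N6-C7. Over the whole profile, the blind forecast that the path would run in two stages does not hold: the path runs in one stage.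

Then C9-N6 and C9-C8 are the bonds to look at: at 74% of the stretch of the path in which the bonds change the electronic energy at B3LYP-D3(BJ)/def2-SVP in the gas phase is 72.2 kcal/mol above the complex of the two partners, with C9-C8 at 2.33 Å (bond order 0.68), N6-C7 at 1.47 Å (0.94), C9-N6 at 2.17 Å (0.22).

The point at 74% of that stretch is not the path's end: its energy stands 94.8 kcal/mol above the minimum at the product end of the path. The step comes out with a reaction energy of -22.6 kcal/mol in electronic energy between the minima at the two ends of the path at B3LYP-D3(BJ)/def2-SVP in the gas phase.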